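Which bonds have to be made and broken in `COC(=O)[CH:6]=[N+:4]=[N-:2].CC[CH:5]=[S:9]>>CC[C@@H:5]1[N:2]=[N:4][C@H:6](C(=O)OC)[S:9]1`?

The step drawn here, read from left to right, is a 1,3-dipolar cycloaddition of a diazo compound to a thiocarbonyl group.

C6-S9 and N2-C5 are the two new bonds. C6-N4 drops to a single bond, and S9-C5 drops to a single bond.

What stands at the reacting atoms of the two molecules?

The diazo compound `COC(=O)[CH:6]=[N+:4]=[N-:2]` is the methyl ester of diazoacetic acid. Its C6 bears one hydrogen and the ester group and is doubly bonded to N4. N4 carries the formal positive charge, and the end atom N2 carries the formal negative charge.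

The thiocarbonyl partner `CC[CH:5]=[S:9]` is a thioaldehyde. Its C5 bears one hydrogen and an ethyl group, and S9 is bonded to C5 alone.

What does the product look like?

In `CC[C@@H:5]1[N:2]=[N:4][C@H:6](C(=O)OC)[S:9]1`, the atoms S9, C5, N2, N4 and C6 make up a five-membered ring that carries no formal charge. Both C5 and C6 are stereocentres as drawn.

Every barrier is taken from the separated molecules; a solvent model enters by single points alone, on the geometries optimised in the gas phase; the barriers told here are electronic energies, all at B3LYP-D3(BJ)/def2-SVP.

This step's barrier stands at 4.7 kcal/mol in a conductor-like polarizable continuum model of acetonitrile and at 4.0 kcal/mol in the SMD (solvation model based on density) continuum model of acetonitrile, a shift of -0.7 kcal/mol with the change of model.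

Taking the 48 counted steps of the class together, the median of the shifts is -0.6 kcal/mol, and -0.9 kcal/mol to -0.1 kcal/mol is the span of eight in ten; this step is one of the counted; it lies within that span.

With a further step of the class in view, the estimate of the barrier in the SMD model of acetonitrile is the value in the conductor-like model of acetonitrile less 0.6 kcal/mol, plus or minus 0.5 kcal/mol, the span's greatest distance from the median; the margin is on the shift alone, not on how true either model is; with 0.5 kcal/mol of margin on 0.6 kcal/mol, eight cases of ten share the sign of the shift, while its size runs from -0.9 kcal/mol to -0.1 kcal/mol.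

Taking this step as the case, 4.7 kcal/mol less 0.6 kcal/mol is 4.1 kcal/mol; the calculation in the SMD model of acetonitrile gives 4.0 kcal/mol, and that leaves 0.1 kcal/mol, inside the margin; with nothing taken off the gap would be 0.7 kcal/mol.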